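The forecaster's first thought went to the two structures and to what each would bring to the step. The step as drawn is `Cl/[CH:8]=[CH:4]/[CH:2]=[O:6].CCO[CH:1]=[C:7](C)C>>CCO[C@H:1]1[O:6][CH:2]=[CH:4][C@@H:8](Cl)[C:7]1(C)C`. The step drawn here, read from left to right, is a hetero-Diels-Alder reaction of a heterodiene with an alkene. Partner A is `[O:6]=[CH:2]/[CH:4]=[CH:8]/Cl`, which bears C2, C4, O6 and C8, and partner B is `CCO[CH:1]=[C:7](C)C`, which bears C1 and C7.

What can be read straight off the drawing? Partner A carries an aldehyde group at C2 and a chlorine on C8, at the far end of its carbon-carbon double bond. Partner B carries an ethoxy group on C1 and two methyl groups on C7. C8-C7 forms and O6-C1 forms, and these two new bonds close a ring. C8-C4 drops to a single bond, C2-O6 drops to a single bond and C7-C1 drops to a single bond, while C4-C2 rises to a double bond. In the product C1 bears two oxygens and C7 has four carbon neighbours.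

Which of the two new bonds should move ahead? The forecaster reasoned that partner A would be poor in electrons, the more so for the chlorine on C8. It reasoned that the oxygen of partner B would push density onto C7. The forecaster concluded that C7 would pair with C8 and that C8-C7 should lead the way. O6-C1 was expected to trail it well behind.

How long should these bonds be at the transition state? The two methyl groups on C7 should push against C8 and its chlorine, so C8-C7 should stay not especially short. The forecaster expected O6-C1 to be much longer and barely beginning to form.

Where should the saddle point lie on the path? The forecaster reasoned that the bonding change would still be largely to come. It concluded that the geometry would stay close to the reactant complex, so the transition state would be early.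

How high should the climb be? The forecaster argued that the match between the two partners would lower the cost. It expected the quaternary centre forming at C7 and the lost conjugation in both partners to keep the cost up.

Now the saddle point itself, and its carbon-carbon contact. The optimised structure has C8-C7 measuring 2.02 Å at the transition state. The forecast of 2.20 Å for C8-C7 is 0.18 Å longer than the calculated value.

The contact between oxygen and carbon is the next question. Here the same structure shows O6-C1 measuring 2.27 Å. The forecast of 2.70 Å for O6-C1 is 0.43 Å longer than the calculated value. The finished ring has C8-C7 measuring 1.55 Å at the product end of the path and O6-C1 measuring 1.44 Å.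

How far have the bonds come in electronic terms? Lengths alone leave this open, and bond orders are the next measure to ask. By bond order is meant the Wiberg bond order in the IAO basis, by charge the IAO charge, at B3LYP-D3(BJ)/def2-SVP. The new bonds stand at a C8-C7 bond order of 0.51 at the transition state and an O6-C1 bond order of 0.22. The framework of partner A shows a C4-C2 bond order of 1.41, a C8-C4 bond order of 1.31 and a C2-O6 bond order of 1.47. The double bond of partner B shows a C7-C1 bond order of 1.29. C8-C7 has covered 52% of the way to its product bond order, and O6-C1 has covered 24% of the way to its product bond order. The two forming bonds have made 38% of their change in bond order on average. The blind forecast that the transition state would be early holds: the saddle point is early.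

What does the path do between its two ends? Along the path the bonds change in one stage, with a synchronicity of 0.63 at the transition state. As for the sequence, along the path C8-C7 changes before O6-C1.

Which way do the electrons go? Partner B offers the HOMO of partner B at -5.6 eV at B3LYP-D3(BJ)/def2-SVP, and partner A offers the LUMO of partner A at -2.3 eV at B3LYP-D3(BJ)/def2-SVP. The gap from the HOMO of partner A to the LUMO of partner B at B3LYP-D3(BJ)/def2-SVP, 8.3 eV, is larger than the gap from the HOMO of partner B to the LUMO of partner A at B3LYP-D3(BJ)/def2-SVP, 3.4 eV. In the optimised structure, partner B has given up 0.35 e of charge at the transition state, and partner A has taken up 0.35 e of charge at the transition state.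

What remains is the energy of the step. Here the level is B3LYP-D3(BJ)/def2-TZVP//B3LYP-D3(BJ)/def2-SVP in the gas phase, energies are told in electronic energy and a barrier is measured from the complex of the two partners, save where something else is named. On deformation, the electronic distortion energy of partner A at B3LYP-D3(BJ)/def2-SVP in the gas phase, 22.1 kcal/mol, is larger than that of partner B, 16.4 kcal/mol. Against that stands an electronic interaction energy of -28.4 kcal/mol between the two distorted partners at the transition state at B3LYP-D3(BJ)/def2-SVP in the gas phase. The 22.1 kcal/mol of electronic energy to distort partner A, the 16.4 kcal/mol of electronic energy to distort partner B and the electronic interaction energy of -28.4 kcal/mol between them add up to the barrier of 10.1 kcal/mol in electronic energy above the separated molecules at B3LYP-D3(BJ)/def2-SVP in the gas phase. The path as a whole ends with a reaction energy of -20.9 kcal/mol at B3LYP-D3(BJ)/def2-TZVP//B3LYP-D3(BJ)/def2-SVP in the gas phase, in electronic energy, between the minima at the two ends of the path. The climb itself comes out as a barrier of 21.9 kcal/mol at B3LYP-D3(BJ)/def2-TZVP//B3LYP-D3(BJ)/def2-SVP in the gas phase, in electronic energy, above the complex of the two partners. The blind forecast of 16.0 kcal/mol for the barrier in electronic energy above the complex of the two partners at B3LYP-D3(BJ)/def2-TZVP//B3LYP-D3(BJ)/def2-SVP in the gas phase lies 5.9 kcal/mol under the calculated value. On the same geometries the more reliable ωB97M-V/def2-TZVP gives this step a barrier of 23.0 kcal/mol above the complex of the two partners and a reaction energy of -30.9 kcal/mol.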